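`COC(=O)C[NH2+:1][BH3-:8].C1CC1[CH:3]=[O:4]`

The bonds to make are H1-O4 and H8-C3, and the bonds to break are H1-N1 and B8-H8, in `COC(=O)C[NH2+:1][BH3-:8].C1CC1[CH:3]=[O:4]>>COC(=O)C[NH:1][BH2:8].C1CC1[CH2:3][OH:4]`. As drawn, from left to right, this step is a transfer of two hydrogens from an amine borane to a carbonyl group. The amine borane `[BH3-:8][NH2+:1]CC(=O)OC` is drawn with a positive formal charge on N1 and a negative formal charge on B8. N1 carries two hydrogens, H1 among them, and a methylene group that leads to a methyl ester; a single bond joins it to B8. B8 carries three hydrogens, H8 among them. The aldehyde `[O:4]=[CH:3]C1CC1` has a cyclopropane ring, a ring of three carbons. C3 is bonded to that ring, carries one hydrogen and is double-bonded to O4. C3-O4 drops to a single bond. In the alcohol `[OH:4][CH2:3]C1CC1`, O4 now bears the former H1, and C3 bears the former H8 beside its own hydrogen. In `[BH2:8][NH:1]CC(=O)OC` the formal charges are gone, N1 bears one hydrogen and B8 bears two. Both barriers are electronic energies in the gas phase, counted from the separated molecules, on geometries from B3LYP-D3(BJ)/def2-SVP. Between B3LYP-D3(BJ)/def2-SVP and ωB97M-V/def2-TZVP this step's barrier moves by +5.8 kcal/mol: from 3.1 kcal/mol to 8.9 kcal/mol. The class's own record, 63 steps computed alike: a median move of +5.5 kcal/mol, eight of ten from +5.1 kcal/mol to +6.3 kcal/mol: this step lies inside that span. For a next step of this class computed alike, add the class's median to its barrier at B3LYP-D3(BJ)/def2-SVP and allow 0.8 kcal/mol either way for the barrier at ωB97M-V/def2-TZVP: eight of ten or more of the counted steps lay inside. With nothing added this step's barriers at B3LYP-D3(BJ)/def2-SVP and at ωB97M-V/def2-TZVP lie 5.8 kcal/mol apart; counting the median in, the sum is 8.6 kcal/mol, the distance 0.3 kcal/mol: within the allowance. This step is itself among the 63 steps counted.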